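`c1csc([C:9]#[N+:1][O-:6])c1.C/[CH:2]=[CH:8]\CC#N`

I need two new bonds, C9-C8 and O6-C2, and this is the step that makes them: `c1csc([C:9]#[N+:1][O-:6])c1.C/[CH:2]=[CH:8]\CC#N>>C[C@@H:2]1[O:6][N:1]=[C:9](c2cccs2)[C@@H:8]1CC#N`. No sigma bond has to break as drawn. C8-C2 drops to a single bond. C9-N1 is drawn triple on the left and double on the right.

I check the atoms one by one. C9 carries the sulfur ring and sits at one end of the three-atom unit, with O6 at the other end and N1 in the middle. C2 carries the methyl group. C8 carries the cyanomethyl group. So C9 goes to C8, O6 goes to C2, and the product has a five-membered ring of O6, N1, C9, C8 and C2.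

As drawn, from left to right, this step is a 1,3-dipolar cycloaddition of a nitrile oxide to an alkene.

The saddle point and the minima on both sides were optimised at B3LYP-D3(BJ)/def2-SVP. Every other level is a single point on those geometries. Two questions are open. How high is the barrier at each level? And how far does each single point stand from the geometry's own level?

Here the level is B3LYP-D3(BJ)/def2-SVP in the gas phase, energies are told in electronic energy and a barrier is measured from the separated molecules, save where something else is named. On that footing the calculation arrives at an 8.0 kcal/mol barrier at B3LYP-D3(BJ)/def2-SVP in the gas phase, in electronic energy, above the separated molecules. I take the single points with the geometry's basis set now. One of them yields an 8.7 kcal/mol barrier at PBE0-D3(BJ)/def2-SVP//B3LYP-D3(BJ)/def2-SVP in the gas phase, in electronic energy, above the separated molecules. The next one yields a 12.4 kcal/mol barrier at ωB97X-D/def2-SVP//B3LYP-D3(BJ)/def2-SVP in the gas phase, in electronic energy, above the separated molecules. Now I change the basis set. Here I write down a 15.7 kcal/mol barrier at ωB97X-D/def2-TZVP//B3LYP-D3(BJ)/def2-SVP in the gas phase, in electronic energy, above the separated molecules. Then comes a 12.6 kcal/mol barrier at ωB97M-V/def2-TZVP//B3LYP-D3(BJ)/def2-SVP in the gas phase, in electronic energy, above the separated molecules. I close the barriers with a 16.1 kcal/mol barrier at M06-2X/def2-TZVP//B3LYP-D3(BJ)/def2-SVP in the gas phase, in electronic energy, above the separated molecules.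

What about the two ends of the path? I keep the same order of levels. I start from a -45.1 kcal/mol reaction energy at B3LYP-D3(BJ)/def2-SVP in the gas phase, in electronic energy, between the separate, relaxed molecules of the two sides. Next I note a -51.4 kcal/mol reaction energy at PBE0-D3(BJ)/def2-SVP//B3LYP-D3(BJ)/def2-SVP in the gas phase, in electronic energy, between the separate, relaxed molecules of the two sides. After that stands a -51.8 kcal/mol reaction energy at ωB97X-D/def2-SVP//B3LYP-D3(BJ)/def2-SVP in the gas phase, in electronic energy, between the separate, relaxed molecules of the two sides. The change of basis set brings me to a -47.8 kcal/mol reaction energy at ωB97X-D/def2-TZVP//B3LYP-D3(BJ)/def2-SVP in the gas phase, in electronic energy, between the separate, relaxed molecules of the two sides. Then I have a -52.7 kcal/mol reaction energy at ωB97M-V/def2-TZVP//B3LYP-D3(BJ)/def2-SVP in the gas phase, in electronic energy, between the separate, relaxed molecules of the two sides. The final entry is a -48.8 kcal/mol reaction energy at M06-2X/def2-TZVP//B3LYP-D3(BJ)/def2-SVP in the gas phase, in electronic energy, between the separate, relaxed molecules of the two sides.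

Now the shifts, one level at a time, in the same order. Set against B3LYP-D3(BJ)/def2-SVP, PBE0-D3(BJ)/def2-SVP//B3LYP-D3(BJ)/def2-SVP moves the barrier, counted from the separated molecules, by 0.7 kcal/mol: the two values count as about the same; both barriers are in electronic energy in the gas phase. I move to the next level. Set against B3LYP-D3(BJ)/def2-SVP, ωB97X-D/def2-SVP//B3LYP-D3(BJ)/def2-SVP raises the barrier, counted from the separated molecules, by 4.4 kcal/mol; both barriers are in electronic energy in the gas phase. Now the other basis set again. Set against B3LYP-D3(BJ)/def2-SVP, ωB97X-D/def2-TZVP//B3LYP-D3(BJ)/def2-SVP raises the barrier, counted from the separated molecules, by 7.7 kcal/mol; both barriers are in electronic energy in the gas phase. I take the next one. Set against B3LYP-D3(BJ)/def2-SVP, ωB97M-V/def2-TZVP//B3LYP-D3(BJ)/def2-SVP raises the barrier, counted from the separated molecules, by 4.6 kcal/mol; both barriers are in electronic energy in the gas phase. One level remains. Set against B3LYP-D3(BJ)/def2-SVP, M06-2X/def2-TZVP//B3LYP-D3(BJ)/def2-SVP raises the barrier, counted from the separated molecules, by 8.1 kcal/mol; both barriers are in electronic energy in the gas phase.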